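What happens in the step `O=C1CC[N+:3](=[CH2:7])[N-:8]1.C[C:5](C)=[N:4]C(F)(F)F>>C[C:5]1(C)[N:8]2C(=O)CC[N:3]2[CH2:7][N:4]1C(F)(F)F`, and how high is its barrier?

Two bonds have to form, C7-N4 and N8-C5, and no drawn bond breaks. C7-N3 drops to a single bond, and N4-C5 drops to a single bond. The step drawn here, read from left to right, is a 1,3-dipolar cycloaddition of an azomethine imine to an imine.

Partner A is `[CH2:7]=[N+:3]1CCC(=O)[N-:8]1`, which bears N3, C7 and N8, and partner B is `C[C:5](C)=[N:4]C(F)(F)F`, which bears N4 and C5. Partner A is a five-membered ring with a carbonyl group. In that ring, the carbonyl carbon is bonded to N8, which carries the formal negative charge. N3 carries the formal positive charge and holds C7, a methylene end. In partner B, C5 carries two methyl groups and N4 carries the trifluoromethyl group. The product holds two five-membered rings that share a nitrogen-nitrogen bond.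

Which partner gives up electrons? Among the frontier orbitals, the gap from the HOMO of partner A to the LUMO of partner B at B3LYP-D3(BJ)/def2-SVP, 5.0 eV, is smaller than the gap from the HOMO of partner B to the LUMO of partner A at B3LYP-D3(BJ)/def2-SVP, 6.0 eV. Then the saddle point itself: how long are the forming bonds there? The optimised structure, of exo shape, has a single imaginary frequency of 402i cm-1, with 2.05 Å for C7-N4 and 2.00 Å for N8-C5 at the transition state.

How far has each bond come? Here the charges are IAO charges and the bond orders are of Wiberg's kind, in the IAO basis, at B3LYP-D3(BJ)/def2-SVP. C7-N4 has covered 41% of the way to its product bond order at the transition state, and N8-C5 has covered 47% of the way to its product bond order. The two bonds drawn double in the partners stand at C7-N3 with a bond order of 1.40 and N4-C5 with a bond order of 1.30. Electrons move as well: partner A has given up 0.12 e of charge at the transition state, and partner B has taken up 0.12 e of charge at the transition state.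

Where does this point lie between the two ends? The transition state is central, and along the path the bonds change in one stage.

How high is the climb to it? The level is ωB97M-V/def2-TZVP//B3LYP-D3(BJ)/def2-SVP in the gas phase, the energies are given in electronic energy and a barrier is counted from the complex of the two partners, unless something else is named. The calculation gives a barrier that comes to 18.9 kcal/mol above the complex of the two partners, in electronic energy at ωB97M-V/def2-TZVP//B3LYP-D3(BJ)/def2-SVP in the gas phase. And where does the step end? For the end of the path, the computed result is a reaction energy of -22.1 kcal/mol between the minima at the two ends of the path, in electronic energy at ωB97M-V/def2-TZVP//B3LYP-D3(BJ)/def2-SVP in the gas phase.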